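Start with what sits on the reacting atoms. In the nitrone `C=CC[N+:4](=[CH2:1])[O-:7]` the carbon end C1 is a bare methylene, the oxygen end O7 carries the formal negative charge, and the nitrogen N4 between them holds an allyl group. In the alkyne `[CH:6]#[C:5]c1cccs1` the carbon C6 bears only a hydrogen, while C5 is bonded to a thiophene ring. The bonds C1-C6 and O7-C5 form, and the product `C=CCN1CC=C(c2cccs2)O1` has the thiophene on the ring carbon next to oxygen. At the saddle point the reacting atoms make a ring of five atoms.

How high is the climb? The forecaster reasoned that the unsubstituted methylene end costs little on approach. It thought that the allyl group on nitrogen would leave the dipole electronically unchanged. The thiophene was expected to help the saddle point through extended conjugation, yet the forecaster judged that the alkyne would stay a middling partner. For the energy released, the forecaster argued that trading pi bonds for two single bonds should pay off strongly. It thought that the surviving nitrogen-oxygen bond would take some of that back.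

Now the computed values, with the convention stated once: what follows is electronic energy at ωB97M-V/def2-TZVP on geometries from B3LYP-D3(BJ)/def2-SVP in the gas phase wherever nothing else is named, with each barrier counted from the separated molecules. For this saddle point the calculation finds a barrier of 13.5 kcal/mol in electronic energy above the separated molecules at ωB97M-V/def2-TZVP//B3LYP-D3(BJ)/def2-SVP in the gas phase. On the height of the climb, the blind forecast of 15.0 kcal/mol for the barrier in electronic energy above the separated molecules at ωB97M-V/def2-TZVP//B3LYP-D3(BJ)/def2-SVP in the gas phase was 1.5 kcal/mol too high, which counts as a hit. The two sides of the equation are linked by a reaction energy in electronic energy between the separate, relaxed molecules of the two sides at ωB97M-V/def2-TZVP//B3LYP-D3(BJ)/def2-SVP in the gas phase that comes to -52.4 kcal/mol. The blind forecast of -42.0 kcal/mol for the reaction energy in electronic energy between the separate, relaxed molecules of the two sides at ωB97M-V/def2-TZVP//B3LYP-D3(BJ)/def2-SVP in the gas phase was 10.4 kcal/mol too high.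

That first barrier is only one of several correct ways to quote the same saddle point. Zero-point energy is the vibrational energy that a molecule keeps even in its lowest state. With it included, going from electronic energy to electronic energy with zero-point energy at B3LYP-D3(BJ)/def2-SVP in the gas phase moves the barrier, counted from the separated molecules, by 0.8 kcal/mol, which counts as about the same. For the next kind, going from electronic energy to enthalpy at B3LYP-D3(BJ)/def2-SVP in the gas phase moves the barrier, counted from the separated molecules, by 0.5 kcal/mol, which counts as about the same. Free energy is another matter: going from electronic energy to free energy (harmonic, 1 atm) at B3LYP-D3(BJ)/def2-SVP in the gas phase raises the barrier, counted from the separated molecules, by 12.8 kcal/mol. The optimised structures then yield a barrier of 26.3 kcal/mol in free energy (harmonic, 1 atm) above the separated molecules at ωB97M-V/def2-TZVP//B3LYP-D3(BJ)/def2-SVP in the gas phase. Treating the soft vibrations differently leads to a barrier of 27.7 kcal/mol in free energy (low modes after Grimme, 1 atm) above the separated molecules at ωB97M-V/def2-TZVP//B3LYP-D3(BJ)/def2-SVP in the gas phase. At the other standard state the same treatment has a barrier of 25.8 kcal/mol in free energy (low modes after Grimme, 1 M) above the separated molecules at ωB97M-V/def2-TZVP//B3LYP-D3(BJ)/def2-SVP in the gas phase.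

Last comes the choice of method: on the geometries optimised at B3LYP-D3(BJ)/def2-SVP, the saddle point's and those of the minima on both sides, the barrier in electronic energy above the separated molecules in the gas phase comes to 6.6 kcal/mol at B3LYP-D3(BJ)/def2-SVP, 5.8 kcal/mol at B3LYP-D3(BJ)/6-31G(d), 5.5 kcal/mol at PBE0-D3(BJ)/def2-SVP, 10.2 kcal/mol at ωB97X-D/def2-SVP and 13.5 kcal/mol at ωB97M-V/def2-TZVP. Against the geometry's own method, in electronic energy in the gas phase, the change from B3LYP-D3(BJ)/def2-SVP to ωB97X-D/def2-SVP//B3LYP-D3(BJ)/def2-SVP raises the barrier, counted from the separated molecules, by 3.6 kcal/mol.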